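A blind forecast starts from structures alone. The forecaster had the drawing of the reaction, the bonds that change, the level of theory and the medium; it saw no number of the calculation.

Drawn with labels on the reacting atoms, the reaction is `CC(=O)[N-:2][N+:3](C)=[CH2:6].C/[CH:8]=[CH:1]\C=O>>CC(=O)[N:2]1[N:3](C)[CH2:6][C@H:1](C=O)[C@@H:8]1C`. As drawn, from left to right, this step is a 1,3-dipolar cycloaddition of an azomethine imine to an alkene. Partner A is `[CH2:6]=[N+:3](C)[N-:2]C(C)=O`, which bears N2, N3 and C6, and partner B is `C/[CH:8]=[CH:1]\C=O`, which bears C1 and C8. In partner A, N2 carries the acetyl group and a formal negative charge, while N3 carries a methyl group and a formal positive charge. C6 is a methylene end, joined to N3 by a double bond. In partner B, C1 and C8 are joined by a double bond, with a formyl group on C1 and a methyl group on C8. Two bonds form, C6-C1 and N2-C8. C6-N3 drops to a single bond, and C1-C8 drops to a single bond. The product as drawn, `CC(=O)N1[C@@H](C)[C@@H](C=O)CN1C`, has a five-membered ring.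

The forecaster reasoned that N2 would be the nucleophilic end of partner A and C6 its electrophilic end. It reasoned that the formyl group would polarize the double bond of partner B, with C8 as the electrophilic site and C1 as the nucleophilic one. The forecaster expected the strongest electronic attraction between N2 and C8, and it expected N2-C8 to be the shorter of the two new bonds at the saddle point, with C6-C1 the longer. The methyl group on C8 should slow N2-C8 somewhat, the forecaster thought, though to the forecaster this was the weaker influence. The forecaster reasoned that the loss of translational and rotational freedom would add a cost in free energy to the electronic barrier, with the count starting from separated molecules. The forecaster concluded that the ring would be only partly formed at the saddle point and that the transition state would be central.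

What follows is free energy (low modes after Grimme, 1 M) at ωB97M-V/def2-TZVP on geometries from B3LYP-D3(BJ)/def2-SVP in the gas phase, with each barrier counted from the separated molecules, wherever nothing else is named. The saddle point of the calculation is exo, with the formyl group s-cis to the reacting double bond of partner B, and has a single imaginary frequency of 265i cm-1. The climb to it comes out as a barrier of 19.3 kcal/mol in free energy (low modes after Grimme, 1 M) above the separated molecules at ωB97M-V/def2-TZVP//B3LYP-D3(BJ)/def2-SVP in the gas phase. The blind forecast of 22.0 kcal/mol for the barrier in free energy (low modes after Grimme, 1 M) above the separated molecules at ωB97M-V/def2-TZVP//B3LYP-D3(BJ)/def2-SVP in the gas phase came out 2.7 kcal/mol too high. Beyond the saddle point the path ends in the product, with a -30.9 kcal/mol reaction energy in free energy (low modes after Grimme, 1 M) between the separate, relaxed molecules of the two sides at ωB97M-V/def2-TZVP//B3LYP-D3(BJ)/def2-SVP in the gas phase.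

Now the geometry of the saddle point. The new carbon-carbon contact spans a C6-C1 distance of 2.37 Å at the transition state, and the forecast of 2.30 Å for C6-C1 came out 0.07 Å too short, which counts as a hit. At the nitrogen end the optimised structure has an N2-C8 distance of 2.13 Å, and the forecast of 2.20 Å for N2-C8 came out 0.07 Å too long, which counts as a hit. In the product these two bonds stand at a C6-C1 distance of 1.53 Å at the product end of the path and an N2-C8 distance of 1.48 Å.

Next come the frontier orbitals of the two partners. The gap from the HOMO of partner A to the LUMO of partner B at B3LYP-D3(BJ)/def2-SVP, 4.2 eV, is smaller than the gap from the HOMO of partner B to the LUMO of partner A at B3LYP-D3(BJ)/def2-SVP, 5.2 eV. Bringing each partner to its saddle-point geometry has a price. The electronic distortion energy of partner B at B3LYP-D3(BJ)/def2-SVP in the gas phase, 8.0 kcal/mol, is smaller than that of partner A, 11.3 kcal/mol. Set against that price is an electronic interaction energy of -17.7 kcal/mol between the two distorted partners at the transition state at B3LYP-D3(BJ)/def2-SVP in the gas phase.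

Charges are IAO charges and bond orders are Wiberg bond orders in the IAO basis, at B3LYP-D3(BJ)/def2-SVP. Between the partners, partner A has given up 0.11 e of charge at the transition state, and partner B has taken up 0.11 e of charge at the transition state. The two new bonds carry a C6-C1 bond order of 0.26 at the transition state and an N2-C8 bond order of 0.36. The two bonds drawn double in the reactants show a C6-N3 bond order of 1.48 and a C1-C8 bond order of 1.42. Measured along the whole path, C6-C1 stands at 25% of its change in bond order, and N2-C8 stands at 35% of its change in bond order. On average the two forming bonds stand at 30% of their change in bond order. The blind forecast that the transition state would be central does not hold: this is an early transition state.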